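The forecaster saw the structures, the bonds that change, the level, the medium and the question asked; it saw no energy, no length and no bond order from the calculation. The step on the page is `CC[C:6](=[O:2])/[C:8](CC#N)=[C:9](/C)[O:1][C:3](C)=O>>CC/[C:6]([O:2][C:3](C)=O)=[C:8](\CC#N)[C:9](C)=[O:1]`. As drawn, from left to right, this step is a 1,5-shift of an acyl group between the two oxygens of an enol ester of a 1,3-dicarbonyl compound. In the reactant, O1 links the acetyl carbon C3 to the enol carbon C9, which carries a methyl group and is double-bonded to C8. C8 bears the cyanomethyl group and is joined to C6, which carries an ethyl group and the ketone oxygen O2. In the product the acetyl group sits on O2. As drawn, O2-C3 forms and O1-C3 breaks, while C6-C8 and C9-O1 rise to double bonds and O2-C6 and C8-C9 drop to single bonds.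

The forecaster pictured O2 attacking C3 while O1-C3 stretches. At the transition state C3 should be roughly tetrahedral and bound to both oxygens. The forecaster reasoned that a methyl on C9 and an ethyl on C6 were the only difference between the two ends. The step should then be close to thermoneutral, and the transition state should be symmetric and central. The two carbon-oxygen distances should be almost equal. The forecaster thought that the ethyl on C6 would make O2 the slightly better nucleophile, and that O2-C3 would be marginally the shorter bond. For the barrier, the forecaster argued that pyramidalizing C3 and partly breaking its conjugation would be the main cost. The cyanomethyl group on C8 was expected to lower that cost slightly.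

Now to the height of the climb. What follows is enthalpy at ωB97M-V/def2-TZVP on geometries from B3LYP-D3(BJ)/def2-SVP in the gas phase wherever nothing else is named, with each barrier counted from the reactant at its lowest located minimum. For this step, the barrier in enthalpy above the reactant at its lowest located minimum in the gas phase, always with the saddle point and the minima on both sides as optimised at B3LYP-D3(BJ)/def2-SVP, comes to 11.3 kcal/mol at B3LYP-D3(BJ)/def2-SVP, 11.8 kcal/mol at B3LYP/6-31G(d), 11.3 kcal/mol at PBE0-D3(BJ)/def2-TZVP, 13.7 kcal/mol at ωB97X-D/def2-SVP and 13.0 kcal/mol at ωB97M-V/def2-TZVP. The blind forecast of 28.0 kcal/mol for the barrier in enthalpy above the reactant at its lowest located minimum at ωB97M-V/def2-TZVP//B3LYP-D3(BJ)/def2-SVP in the gas phase came out 15.0 kcal/mol too high. Going from the gas phase to the SMD (solvation model based on density) continuum model of acetonitrile at B3LYP-D3(BJ)/def2-SVP, in electronic energy, moves the barrier, counted from the reactant at its lowest located minimum, by 0.4 kcal/mol, which counts as about the same. The step itself carries a reaction energy of 1.4 kcal/mol in enthalpy between the separate, relaxed molecules of the two sides at ωB97M-V/def2-TZVP//B3LYP-D3(BJ)/def2-SVP in the gas phase.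

The geometry comes next. The ester bond of the reactant shows O1-C3 at 1.39 Å at the reactant end of the path, and its counterpart in the product shows O2-C3 at 1.39 Å at the product end of the path. The optimised transition state has O2-C3 at 1.73 Å at the transition state. The forecast of 1.92 Å for O2-C3 came out 0.19 Å too long. The bond that breaks shows O1-C3 at 1.75 Å. The forecast of 1.98 Å for O1-C3 came out 0.23 Å too long. Side by side, O2-C3 at the transition state, 1.73 Å, and O1-C3, 1.75 Å, are about the same.

The electrons are the next question. Charges are IAO charges and bond orders are Wiberg bond orders in the IAO basis, at B3LYP-D3(BJ)/def2-SVP. The two oxygens have a charge of -0.43 e on O2 at the reactant end of the path and a charge of -0.33 e on O1. At the transition state they carry a charge of -0.38 e on O2 at the transition state and a charge of -0.38 e on O1. C3 shows a charge of 0.55 e on C3 at the reactant end of the path and a charge of 0.55 e on C3 at the transition state. The bonds to C3 have an O2-C3 bond order of 0.47 and an O1-C3 bond order of 0.46. The carbon backbone has a C6-C8 bond order of 1.33 and a C8-C9 bond order of 1.32. The two backbone bonds to oxygen have a C9-O1 bond order of 1.42 and an O2-C6 bond order of 1.41.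

Along the path the bonds change in one stage. O2-C3 has covered 48% of the way to its product bond order at the transition state, and O1-C3 has covered 53% of the way to its product bond order. On average the two forming and breaking bonds stand at 51% of their change in bond order, with a synchronicity of 0.95 at the transition state. Where on the path does the saddle point stand? The blind forecast that the transition state would be central holds: this is a central transition state.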